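`[BH3-:4][NH3+:5].C[C:1](C(F)(F)F)=[O:9]`

H5-O9, H4-C1, H5-N5 and B4-H4: which of these bonds form and which break in `[BH3-:4][NH3+:5].C[C:1](C(F)(F)F)=[O:9]>>[BH2:4][NH2:5].C[C@@H:1](C(F)(F)F)[OH:9]`?

The step drawn here, read from left to right, is a transfer of two hydrogens from an amine borane to a carbonyl group.

H4 passes from B4 to C1: B4-H4 breaks and H4-C1 forms. H5 passes from N5 to O9: H5-N5 breaks and H5-O9 forms. C1-O9 drops to a single bond.

What are the two molecules on the left? `[BH3-:4][NH3+:5]` is the amine borane, with B4 bonded to N5, three hydrogens on each of these atoms, a formal negative charge on B4 and a formal positive charge on N5. `C[C:1](=[O:9])C(F)(F)F` is a ketone: C1 carries a methyl group and a trifluoromethyl group and is double-bonded to O9.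

And the two on the right? `[BH2:4][NH2:5]` has B4 bonded to N5, two hydrogens on each and no formal charges. `C[C@H:1]([OH:9])C(F)(F)F` is an alcohol whose C1, with four different groups, is a stereocentre, drawn as one enantiomer.

The geometries come from B3LYP-D3(BJ)/def2-SVP and stay the same at both levels; the comparison is of electronic energies in the gas phase; by reaction energy is meant the difference between the separate, relaxed molecules of the two sides. From M06-2X/def2-TZVP to ωB97M-V/def2-TZVP this step's reaction energy goes from -31.6 kcal/mol to -28.9 kcal/mol: a shift of +2.7 kcal/mol. In this class, with 296 steps counted, the shift has its median at +2.3 kcal/mol; +2.0 kcal/mol to +2.7 kcal/mol holds eight of ten; this step is among those counted and lies at the upper end of that span. Given a further step of the class, the reaction energy at ωB97M-V/def2-TZVP is estimated as the one at M06-2X/def2-TZVP plus 2.3 kcal/mol, usually to within 0.4 kcal/mol, that span's farthest reach from its median; what the margin covers is the shift's spread among the counted steps, not the error of either level. For this step the rule yields -31.6 kcal/mol plus 2.3 kcal/mol, that is -29.3 kcal/mol, where ωB97M-V/def2-TZVP gives -28.9 kcal/mol, a gap of 0.4 kcal/mol, inside the margin.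

How often such an estimate holds was counted on some computed cases of the class; for further cases it may hold less often.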